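Trace the step `CO[C:3](=[CH2:1])/[C:9](Cl)=[CH:2]\[CH3:6]>>CO/[C:3]([CH3:1])=[C:9](\Cl)[CH:2]=[CH2:6]`: which bonds change, how high is the barrier, and what does the transition state look like?

The forecaster's first thought was that the two double bonds would shift along the chain C6-C2-C9-C3-C1 as H6 crossed from one end of it to the other. The drawing supports that reading of the atoms: H6-C6 breaks and H6-C1 forms. As drawn, C6-C2 and C9-C3 rise to double bonds, while C2-C9 and C3-C1 drop to single bonds. C6 is the methyl carbon of the reactant and C1 its methylene end, the methoxy group stands on C3, and the chlorine stands on C9.

The forecaster pictured a cyclic transition state with the hydrogen bridging C6 and C1 and the three carbons between them sharing a delocalized set of electrons. The forecaster judged that neither inner substituent could stabilise this array strongly. The methoxy group would push density toward C1 and help the hydrogen arrive there; the chlorine was thought to do little. The forecaster judged the substitution of the double bonds on the two sides to be roughly a wash in stability. The forecaster concluded that the transition state should be central, with the hydrogen almost midway between C6 and C1. The forecaster expected H6-C1 to be slightly longer than H6-C6 because the methyl hydrogen would not yet be fully released. The barrier should be the intrinsic cost of the shift, with an addition from the entropy of fixing the diene in a cyclic geometry.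

The step drawn here, read from left to right, is a [1,5]-sigmatropic hydrogen shift.

The path runs in one stage.

The energies come next. The setting, unless another is named: free energy (harmonic, 1 M), ωB97X-D/def2-SVP//B3LYP-D3(BJ)/def2-SVP, the gas phase, with a barrier measured from the minimum at the reactant end of the path. The calculation gives a barrier of 36.2 kcal/mol at ωB97X-D/def2-SVP//B3LYP-D3(BJ)/def2-SVP in the gas phase, in free energy (harmonic, 1 M), above the minimum at the reactant end of the path. The blind forecast of 37.0 kcal/mol for the barrier in free energy (harmonic, 1 M) above the minimum at the reactant end of the path at ωB97X-D/def2-SVP//B3LYP-D3(BJ)/def2-SVP in the gas phase turned out 0.8 kcal/mol too high, which counts as a hit. For the step as drawn it assigns a reaction energy of 3.5 kcal/mol at ωB97X-D/def2-SVP//B3LYP-D3(BJ)/def2-SVP in the gas phase, in free energy (harmonic, 1 M), between the minima at the two ends of the path.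

The saddle point comes next, and the optimised structure has a single imaginary frequency of 1624i cm-1. In that motion, H6-C1 makes up 52% of the stretching of the two forming and breaking bonds in the imaginary mode, and H6-C6 makes up 48% of the stretching of the two forming and breaking bonds in the imaginary mode.

Now the bonds of the cyclic array. By bond order is meant the Wiberg bond order in the IAO basis, by charge the IAO charge, at B3LYP-D3(BJ)/def2-SVP. Around the hydrogen, the saddle point has H6-C1 with a bond order of 0.47 at the transition state and H6-C6 with a bond order of 0.45. At the outer ends of the carbon chain the same structure has C6-C2 with a bond order of 1.37 and C3-C1 with a bond order of 1.32. Its inner part has C2-C9 with a bond order of 1.46 and C9-C3 with a bond order of 1.31.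

How far has each bond to the hydrogen come? H6-C1 has made 49% of its change in bond order, and H6-C6 has made 53% of its change in bond order. The two forming and breaking bonds have made 51% of their change in bond order on average. The blind forecast that the transition state would be central holds: the saddle point is central. At the transition state, H6-C6 and H6-C1 are about equally far along, and along the path H6-C6 and H6-C1 change together. The calculation assigns this path a synchronicity of 0.97 at the transition state. The hydrogen itself carries 0.14 e on H6 at the reactant end of the path and 0.16 e on H6 at the transition state.

The remaining question is the distances around H6. The reactant has an H6-C6 distance of 1.10 Å at the reactant end of the path, and the product has an H6-C1 distance of 1.09 Å at the product end of the path. The saddle point has an H6-C1 distance of 1.43 Å at the transition state. The forecast of 1.43 Å for H6-C1 turned out exactly right, which counts as a hit. For the bond to the methyl carbon, the same structure has an H6-C6 distance of 1.44 Å. The forecast of 1.40 Å for H6-C6 turned out 0.04 Å too short, which counts as a hit.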